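The forecaster could see the two reactants, the product, and the list of bonds that change; it could see no length, no bond order and no energy from the calculation. The reactants are `C[C:4]#[C:3]O` and `N[CH:6]=[O:9]`, and the product is `C[C:4]1=[C:3](O)[C@H:6](N)[O:9]1`. In the alkyne, C3 bears the hydroxyl group and C4 the methyl group. In the amide, C6 bears the amino group and is doubly bonded to O9. Between the reactant side and the product side C3-C6 forms and C4-O9 forms, so a four-membered ring closes in the product. The triple bond C3-C4 drops to a double bond, and C6-O9 drops to a single bond.

The forecaster reasoned that a symmetrical addition of two pi systems of this kind would be orbitally disfavoured, so that the transition state should become uneven and polar. It reasoned that the hydroxyl group pushes electron density into the alkyne and, mistakenly, that this should make C3 the nucleophilic carbon; such a donor in fact makes the far carbon, C4, the nucleophilic one. The forecaster thought C6 to be the electrophilic site, and it thought that the amino group would blunt this character somewhat. From this the forecaster concluded that C3-C6 should be the more developed contact at the transition state, and it expected O9 to stand at a greater distance from C4. For the barrier, the forecaster argued that the loss of two pi bonds, the small ring being made and the deactivated amide carbonyl would all push the value up. It reasoned that the electron-rich alkyne and a separation of charge at the transition state should bring the value down again somewhat. With one bond developed and the other only beginning, the forecaster judged that the transition state would be central overall.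

The saddle point and the energies are the RGD1 data set's: electronic energies at B3LYP-D3/TZVP in the gas phase, each side as the set optimised it, each molecule on its own. The set assigned the saddle point to this reaction with a trained classifier and reports no path followed from it at a DFT level. Bond orders (Wiberg, IAO basis) and IAO charges are ours, at B3LYP-D3(BJ)/def2-SVP on the set's geometries.

At the saddle point the reacting atoms form a ring of four atoms, and the two new contacts are the natural place to look. The optimised structure has C3-C6 at 1.68 Å at the transition state. On this carbon-carbon contact: the forecast of 2.00 Å for C3-C6 was 0.32 Å too long. The other closing contact of the ring, between carbon and oxygen, appears as C4-O9 at 2.29 Å. The forecast of 2.35 Å for C4-O9 was 0.06 Å too long, which counts as a hit.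

The bond orders describe the same picture in another measure. For the two pi bonds that are consumed, the analysis shows a C3-C4 bond order of 1.93 and a C6-O9 bond order of 1.24. For the two new bonds, the bond order of C4-O9 at the transition state, 0.25, is smaller than that of C3-C6, 0.65. Expressed as shares of the change between reactant side and product side, C3-C6 has made 67% of its change in bond order at the transition state, and C4-O9 has made 26% of its change in bond order. In the mean, the two forming bonds have made 47% of their change in bond order on average. As to where the saddle point stands between the two sides, the blind forecast that the transition state would be central holds: this is a central transition state.

The energies come last. The product side is one molecule, and the calculation finds a -5.1 kcal/mol reaction energy. For the back reaction, the opening of the ring, there is a reverse barrier of 58.7 kcal/mol above the product. In the forward direction the saddle point corresponds to a barrier of 53.6 kcal/mol above the separate reactants. Regarding this height, the blind forecast of 34.0 kcal/mol for the barrier was 19.6 kcal/mol too low.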